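`COC[C:2]1=[CH:6][S:7][C:9](C)(C)[CH:8]=[CH:1]1`

Two methyl groups sit on C9, the saturated ring carbon bonded to S7, and C9 has C8 as its other ring neighbour. A methoxymethyl group sits on C2, which stands between C1 and C6. The atoms C1, C6 and C8 each carry one hydrogen. The drawn ring has six members. The reaction as drawn is `COC[C:2]1=[CH:6][S:7][C:9](C)(C)[CH:8]=[CH:1]1>>COC/[C:2]([CH:6]=[S:7])=[CH:1]/[CH:8]=[C:9](C)C`.

As drawn, from left to right, this step is a six-electron ring opening of a 2H-thiopyran, in which the bond from sulfur to the saturated ring carbon breaks, to an open-chain thiocarbonyl compound with a cis middle double bond.

S7-C9 is the one bond drawn to break. S7-C6, C9-C8 and C1-C2 each rise to a double bond, while C8-C1 and C2-C6 each drop to a single bond. Bond orders are Wiberg bond orders in the IAO basis.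

From the structures one would expect the two methyl groups on C9 to ease the cleavage of S7-C9 and to help the open form. The forecaster reasoned that the carbon-sulfur pi bond created at S7-C6 would be weak. It reasoned that the open chain would sit noticeably above the closed ring. It concluded that the step would be clearly uphill, with that weak new bond working against the opening. An uphill step should place the transition state late, close to the open form. One cyclic reorganisation of the bonds with no intermediate should give a path of one stage.

Here the level is B3LYP-D3(BJ)/def2-SVP in the gas phase, energies are told in electronic energy and a barrier is measured from the minimum at the reactant end of the path, save where something else is named. The bond to watch along the path is S7-C9. 2% of the way along the stretch of the path in which the bonds change, the electronic energy at B3LYP-D3(BJ)/def2-SVP in the gas phase lies 5.3 kcal/mol above the minimum at the reactant end of the path; S7-C9 measures 2.01 Å (bond order 0.89).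

Where does the transition state lie? The transition state is reached at 71% of the stretch of the path in which the bonds change. On S7-C9 once more, 71% of the way along the stretch of the path in which the bonds change, the electronic energy at B3LYP-D3(BJ)/def2-SVP in the gas phase lies 23.8 kcal/mol above the minimum at the reactant end of the path; S7-C9 measures 2.69 Å (bond order 0.25).

From the point at 71% of that stretch the energy has 3.5 kcal/mol yet to fall to the minimum at the product end of the path. The step comes with a 20.3 kcal/mol reaction energy in electronic energy between the minima at the two ends of the path at B3LYP-D3(BJ)/def2-SVP in the gas phase.

How high is the climb? The calculation gives a barrier that comes to 32.1 kcal/mol in electronic energy above the minimum at the reactant end of the path at ωB97M-V/def2-TZVP//B3LYP-D3(BJ)/def2-SVP in the gas phase. Beside it stands a barrier that comes to 23.8 kcal/mol in electronic energy above the minimum at the reactant end of the path at B3LYP-D3(BJ)/def2-SVP in the gas phase. The blind forecast of 32.0 kcal/mol for the barrier in electronic energy above the minimum at the reactant end of the path at B3LYP-D3(BJ)/def2-SVP in the gas phase was 8.2 kcal/mol too high.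

How far along is the breaking bond at the saddle point? The blind forecast that the transition state would be late holds: early or late is judged here by the bond order: the breaking bond has come 77% of its way at the transition state (early under 40%, late over 60%), which makes it late; the place on the way, in per cent of the stretch, is a second measure.

How many stages does the path have? The blind forecast that the path would run in one stage holds: the path has a single stage.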